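Start with what is drawn. The reactant `C[C@@H]1[N:2]([CH2:3]C#N)[CH2:8]1` is a three-membered ring holding N2, the ring carbon C8 and a further ring carbon that bears a methyl group. N2 carries a side arm through C3, and C3 carries a cyano group and the hydrogen H3. C8 carries the hydrogen H8. C3 and C8 are thus the two carbons on either side of N2.

The products are `C[C@@H]1[N+:2]([CH-:3]C#N)=[CH:8]1` and `[H][H]`. C3-H3 breaks. C8-H8 breaks. H8-H3 forms, and the two hydrogens leave as a molecule of their own. In the drawn product N2 has a formal positive charge, C3 a formal negative charge, and C8-N2 rises to a double bond inside the small ring. The reacting atoms H3, C3, N2, C8 and H8 make a ring of five atoms at the transition state.

What would one expect from the structures alone? The forecaster reasoned that two strong bonds to hydrogen would have to be loosened at once, and it reasoned that the two hydrogens would have to meet through a cramped cyclic arrangement. The forecaster judged that the charge-separated product should lie high above the reactant, so it expected a very costly climb. The forecaster inferred that the transition state should look like the products. The forecaster thought that H8 would leave as the hydride-like partner with help from the lone pair on N2, and it thought that this help would start the motion. It expected the acidic H3 to go once the departing hydride could take it up. The forecaster pictured one continuous passage, and it expected no resting point on the way.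

Now the path itself, from the reactant end. Two conventions are needed: what follows is electronic energy at B3LYP-D3(BJ)/def2-SVP in the gas phase wherever nothing else is named, with each barrier counted from the minimum at the reactant end of the path, and bond orders are Wiberg bond orders in the IAO basis and charges are IAO charges.

The thing to watch on the way up is the gap between the two hydrogens against the two bonds that hold them to carbon. The calculation gives a point on the climb: at 26% of the stretch of the path in which the bonds change the electronic energy at B3LYP-D3(BJ)/def2-SVP in the gas phase is 66.6 kcal/mol above the minimum at the reactant end of the path, with H8-H3 at 1.15 Å (bond order 0.29), C3-H3 at 1.62 Å (0.56), C8-H8 at 1.39 Å (0.65).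

How high is the top? The calculation gives a 76.4 kcal/mol barrier in electronic energy above the minimum at the reactant end of the path at B3LYP-D3(BJ)/def2-SVP in the gas phase. Beside it stands an 87.6 kcal/mol barrier in electronic energy above the minimum at the reactant end of the path at ωB97M-V/def2-TZVP//B3LYP-D3(BJ)/def2-SVP in the gas phase. On the height, the blind forecast of 95.0 kcal/mol for the barrier in electronic energy above the minimum at the reactant end of the path at B3LYP-D3(BJ)/def2-SVP in the gas phase came out 18.6 kcal/mol too high.

Where does the top lie along the bond changes? In the calculation the transition state lies at 50% of the stretch of the path in which the bonds change. On its character, the blind forecast that the transition state would be late holds: judged by how far the bond changes have come, the transition state is late.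

Do the two bonds to hydrogen go one by one? The calculation places their midpoints: C3-H3 is half changed at 32% of the stretch of the path in which the bonds change, and C8-H8 is half changed at 36% of that stretch. On the sequence, the blind forecast that C8-H8 would change before C3-H3 along the path stays open: the calculation does not settle it.

Beyond the top, look at whether the hydrogen molecule is made and how the energy stands. Near the product end, at 95% of the stretch of the path in which the bonds change the electronic energy at B3LYP-D3(BJ)/def2-SVP in the gas phase is 69.2 kcal/mol above the minimum at the reactant end of the path, with H8-H3 at 0.78 Å (bond order 0.92), C3-H3 at 2.31 Å (0.05), C8-H8 at 2.14 Å (0.06).

Is there any pause along the way? On the form of the path, the blind forecast that the path would run in one stage holds: the path has a single stage.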